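One step is drawn: `Clc1ccc(/[CH:4]=[CH:3]\[O:8][CH2:6][C:5]#[CH:7])cc1>>Clc1ccc([C@@H:4]([CH:7]=[C:5]=[CH2:6])[CH:3]=[O:8])cc1`.

The forecaster thought straight away of a cyclic array running through C4, C3, O8, C6, C5 and C7.

Which bonds does the drawing change? C4-C7 forms and O8-C6 breaks. C3-O8 and C6-C5 each rise to a double bond, and C4-C3 drops to a single bond. The triple bond C5-C7 becomes a double bond of the allene, and the enol ether becomes an aldehyde.

The step drawn here, read from left to right, is a propargyl Claisen-type [3,3]-sigmatropic rearrangement to an allene.

What height might the barrier have? The forecaster reasoned that the para-chlorophenyl group on C4 would lose part of its conjugation with the enol double bond. It reasoned that this loss should not cost much. The forecaster argued that the new carbon-oxygen double bond should supply a strong driving force. From these two thoughts it guessed a figure for the barrier.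

What might the transition state look like? The forecaster expected O8-C6 to be stretched at that point and C4-C7 to be still long. The forecaster reasoned that the electronic reorganisation of six atoms should weigh against the driving force. It concluded that the transition state should be central.

What does the saddle point itself look like? The optimised structure has a single imaginary frequency of 408i cm-1. Of the stretching of the two forming and breaking bonds in the imaginary mode, C4-C7 makes up 48%.

How long is the bond being made? It comes in with a C4-C7 distance of 1.52 Å at the product end of the path, set beside a C4-C7 distance of 2.36 Å at the transition state. The forecast of 2.25 Å for C4-C7 came out 0.11 Å too short, which counts as a hit.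

And the bond being lost? It starts from an O8-C6 distance of 1.42 Å at the reactant end of the path and reaches an O8-C6 distance of 1.92 Å at the transition state. The forecast of 1.98 Å for O8-C6 came out 0.06 Å too long, which counts as a hit.

How far has the bonding moved along the path? Bond orders come next, and the charges are IAO charges and the bond orders are of Wiberg's kind, in the IAO basis, at B3LYP-D3(BJ)/def2-SVP. The calculation has C4-C7 with a bond order of 0.25 at the transition state and O8-C6 with a bond order of 0.43. The ring also holds C3-O8 with a bond order of 1.40 and C6-C5 with a bond order of 1.40. Beside them stand C4-C3 with a bond order of 1.44 and C5-C7 with a bond order of 2.48.

The charges on the atoms of the breaking bond can be read the same way. The oxygen goes from a charge of -0.32 e on O8 at the reactant end of the path to a charge of -0.41 e on O8 at the transition state. Its partner goes from a charge of -0.05 e on C6 at the reactant end of the path to a charge of -0.14 e on C6 at the transition state.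

What do these orders come to as progress? C4-C7 stands at 26% of its change in bond order, and O8-C6 stands at 54% of its change in bond order. On average the two forming and breaking bonds stand at 40% of their change in bond order. As for where the transition state lies on the path, the blind forecast that the transition state would be central does not hold: this is an early transition state. Along the path the bonds change in one stage, and along the path O8-C6 changes before C4-C7.

That leaves the energies. Unless something else is named, an energy here is an electronic energy at ωB97M-V/def2-TZVP on geometries from B3LYP-D3(BJ)/def2-SVP in the gas phase, and a barrier is counted from the minimum at the reactant end of the path. The balance of the whole step stands at a reaction energy of -18.9 kcal/mol in electronic energy between the minima at the two ends of the path at ωB97M-V/def2-TZVP//B3LYP-D3(BJ)/def2-SVP in the gas phase. The climb to the transition state comes to a barrier of 33.5 kcal/mol in electronic energy above the minimum at the reactant end of the path at ωB97M-V/def2-TZVP//B3LYP-D3(BJ)/def2-SVP in the gas phase. The blind forecast of 28.0 kcal/mol for the barrier in electronic energy above the minimum at the reactant end of the path at ωB97M-V/def2-TZVP//B3LYP-D3(BJ)/def2-SVP in the gas phase came out 5.5 kcal/mol too low.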